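`[CH:1]#[N+:9][CH2-:4].COc1ccc([C:8]#[CH:5])cc1>>COc1ccc([C:8]2=[CH:5][CH2:4][N:9]=[CH:1]2)cc1`

`[CH:1]#[N+:9][CH2-:4].COC[C:8]#[CH:5]>>COC[C:8]1=[CH:5][CH2:4][N:9]=[CH:1]1`

The two reactions shown share their class: either one, taken from left to right as drawn, is a 1,3-dipolar cycloaddition of a nitrile ylide to an alkyne.

A single group is exchanged between the 4-methoxyphenyl member and the methoxymethyl member: the group on C8. In the 4-methoxyphenyl member it is a benzene ring, attached through one ring carbon and bearing a methoxy group at the opposite ring position; in the methoxymethyl member it is a methylene carbon bearing a methoxy group. The left-hand side of each reaction holds two molecules. One is the nitrile ylide, with C1 triply bonded to N9, a positive formal charge on N9 and a negative one on C4. The other is a terminal alkyne, in which C8 is triply bonded to C5 and C5 carries a hydrogen. The right-hand side holds one uncharged molecule, with a five-membered ring of C1, C8, C5, C4 and N9. Two bonds form, C1-C8 and C4-C5. The C8-C5 triple bond is a double bond on the right, and the carbon-nitrogen triple bond of the ylide is likewise a double bond there. On both sides the group stands directly on C8, an atom whose bonds change. The methoxy oxygen stands two bonds from C8 in the methoxymethyl member and five bonds from it in the 4-methoxyphenyl member.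

The same structures, those optimised at B3LYP-D3(BJ)/def2-SVP, are used at both levels; either member's reaction energy is a difference between the separate, relaxed molecules of the two sides: right-hand side less left-hand side; neither the kind of energy nor the medium changes: each number is an electronic reaction energy in the gas phase; reaction energies are ranked with their signs, the more negative being the lower, and not ranked at 1.0 kcal/mol or less apart.

At B3LYP-D3(BJ)/def2-SVP the 4-methoxyphenyl member shows a reaction energy of -91.6 kcal/mol, the methoxymethyl member one of -93.7 kcal/mol; the two differ by 2.1 kcal/mol, with the methoxymethyl member the lower.

For the reaction energy at B3LYP-D3(BJ)/def2-TZVP the calculation returns -86.3 kcal/mol for the 4-methoxyphenyl member and -88.2 kcal/mol for the methoxymethyl member; the difference comes to 1.9 kcal/mol, and the lower value belongs to the methoxymethyl member.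

The difference, the methoxymethyl member's reaction energy less the 4-methoxyphenyl member's, is what a formal exchange would cost or give: the methoxymethyl member's reaction forwards together with the 4-methoxyphenyl member's backwards.

Putting B3LYP-D3(BJ)/def2-TZVP in place of B3LYP-D3(BJ)/def2-SVP shifts the 4-methoxyphenyl member's reaction energy by +5.3 kcal/mol and the methoxymethyl member's by +5.5 kcal/mol; the difference was -2.1 kcal/mol and becomes -1.9 kcal/mol: a change of 0.2 kcal/mol.

From 305 reactions of this class 330 pairs were formed and counted: one reaction energy shifts by 5.7 kcal/mol and a pair's difference by 0.3 kcal/mol (median sizes); in eight pairs out of ten the difference changes by 0.6 kcal/mol at most; 193 pairs can be ranked at B3LYP-D3(BJ)/def2-SVP, and at B3LYP-D3(BJ)/def2-TZVP the ranking is unchanged in 174, reversed in none and lost, as too close, in 19; this pair was itself counted for the class.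

For a pair of the class that was not counted, take the difference as it stands at B3LYP-D3(BJ)/def2-SVP and use that value at B3LYP-D3(BJ)/def2-TZVP: eight pairs out of ten stay within 0.6 kcal/mol; the lower member stays the lower in 174 of 193 pairs that can be ranked; single reaction energies are shifted at least twice as much, 5.7 kcal/mol against 0.3 kcal/mol in the median; the counts compare one setting with the other and give no verdict on either level.

This pair: a change of 0.2 kcal/mol in the difference, within the 0.6 kcal/mol that covers eight pairs in ten; at B3LYP-D3(BJ)/def2-SVP as at B3LYP-D3(BJ)/def2-TZVP, the lower reaction energy belongs to the methoxymethyl member.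

How often such an estimate holds was counted on some computed cases of the class; for further cases it may hold less often.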